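`CC(C)O[C:4]1=[C:6](Cl)[C:3](=[O:7])[C:2](=[O:10])[O:5]1>>CC(C)O[C:4]([C:6](Cl)=[C:3]=[O:7])=[O:5].[C-:2]#[O+:10]`

`Fc1ccc([C:4]2=[C:6](Cl)[C:3](=[O:7])[C:2](=[O:10])[O:5]2)cc1>>[O+:10]#[C-:2].Fc1ccc([C:4](=[O:5])[C:6](Cl)=[C:3]=[O:7])cc1`

One class holds both reactions shown: taken from left to right as drawn, either one is a loss of carbon monoxide from a furan-2,3-dione to an alpha-oxoketene.

Both reactions start from the same ring and split it in the same way. On the left-hand side stands one molecule with a five-membered ring of C2, C3, C6, C4 and O5. C3 carries the carbonyl oxygen O7, C2 carries the carbonyl oxygen O10, C6 carries the chlorine, and C4 and C6 share the ring's double bond. On the right-hand side stand two molecules: carbon monoxide, made of C2 and O10, and an open chain. In that chain, C3 and O7 form the ketene end on C6, and C4 and O5 form a carbonyl group.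

The bond changes are the same for both members. Two bonds are gone, O5-C2 and C2-C3, and the ring is gone with them. No new pair of atoms is joined on the right-hand side. C3-C6 rises to a double bond, and O5-C4 rises to a double bond. C6-C4 drops to a single bond. C2-O10 rises from a double to a triple bond.

The one group that is changed sits on C4, an atom whose bonds change, on both sides of each reaction. In the isopropoxy member it is bonded to C4 through its oxygen, which makes the right-hand carbonyl group an ester. In the 4-fluorophenyl member it is bonded through a ring carbon, which makes that carbonyl group a ketone. C4 is next to O5, one end of O5-C2, and C2-C3 lies further off.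

Reaction energies are ranked with their signs, the more negative being the lower, and not ranked at 1.0 kcal/mol or less apart; reactants and products keep the structures optimised at B3LYP-D3(BJ)/def2-SVP, at whichever level their energy is computed; either member's reaction energy is a difference between the separate, relaxed molecules of the two sides: right-hand side less left-hand side; the four reaction energies are electronic energies, computed for the gas phase.

The reaction energies at B3LYP-D3(BJ)/def2-SVP are 13.8 kcal/mol (the isopropoxy member) and 29.0 kcal/mol (the 4-fluorophenyl member); the two differ by 15.2 kcal/mol, with the isopropoxy member the lower.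

At B3LYP-D3(BJ)/def2-TZVP the isopropoxy member shows a reaction energy of 7.3 kcal/mol, the 4-fluorophenyl member one of 22.6 kcal/mol: the isopropoxy member is lower in reaction energy by 15.3 kcal/mol.

The difference, the 4-fluorophenyl member's reaction energy less the isopropoxy member's, is itself a reaction energy: that of a formal exchange, the 4-fluorophenyl member's reaction run forwards and the isopropoxy member's run backwards.

From B3LYP-D3(BJ)/def2-SVP to B3LYP-D3(BJ)/def2-TZVP, -6.5 kcal/mol is the shift of the isopropoxy member's reaction energy and -6.4 kcal/mol that of the 4-fluorophenyl member's; that takes the difference from +15.2 kcal/mol to +15.3 kcal/mol: a change of 0.1 kcal/mol.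

For this class the count runs over 345 pairs, which draw on 238 reactions: 0.3 kcal/mol is the median size of a difference's change, 6.5 kcal/mol that of a reaction energy's shift; in eight pairs out of ten the change is 0.7 kcal/mol or less; of 200 pairs with a lower member at B3LYP-D3(BJ)/def2-SVP, that member is still the lower at B3LYP-D3(BJ)/def2-TZVP in 190, the other one in none, and the call is too close in 10; this pair was itself counted.

Looking ahead to the next pair of this class, carry the difference at B3LYP-D3(BJ)/def2-SVP over unchanged; eight times out of ten the difference at B3LYP-D3(BJ)/def2-TZVP lies within 0.7 kcal/mol of that; the ranking is kept in 190 of 200 ranked pairs; for a single reaction energy the median shift is 6.5 kcal/mol, two times the difference's 0.3 kcal/mol or more; the 0.7 kcal/mol reflects how the differences scatter, not how accurate either level is.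

In this pair the difference changes by 0.1 kcal/mol, within the rule's 0.7 kcal/mol; the isopropoxy member stays the lower member, at B3LYP-D3(BJ)/def2-SVP and at B3LYP-D3(BJ)/def2-TZVP.

How often such an estimate holds was counted on some computed cases of the class; for further cases it may hold less often.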